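Which of the numbers I keep seeing is "the barrier" of this step?

Let us begin with the drawing: `c1c(cccc1)[C@@H](C(=O)N[C@]1([C@H](C=C)C1)C(NS(=O)(C1CC1)=O)=O)n1c([c:9]([Cl:8])nc(N)c1=O)C.[NH:2]1CCCC1>>N(C([C@@]1(NC([C@@H](n2c(C)[c:9]([NH+:2]3CCCC3)nc(c2=O)N)c2ccccc2)=O)C[C@H]1C=C)=O)S(=O)(C1CC1)=O.[Cl-:8]`. In the reactants, C9 is a carbon of a six-membered ring and bears Cl8. Going around that ring from C9, we meet a ring nitrogen, a carbon with an amino group, a carbonyl carbon, a nitrogen carrying the long side chain, and a carbon with a methyl group, which closes the ring at C9. N2 belongs to the five-membered ring of the pyrrolidine and carries one hydrogen. In the step, C9-N2 forms and C9-Cl8 breaks. In the products, N2 bears a formal positive charge and Cl8 stands alone as an anion.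

The step is an attack by a neutral amine at a heteroaryl carbon that bears chlorine.

How high is the saddle point between these two sides? Does that height depend on the kind of energy? And from which zero is it counted?

For the answers, barriers start from the separate molecules, in gas-phase electronic energy, except where stated. Behind both geometries and energies stands OrbMol v2, a neural network potential. The calculation gives this step a barrier of 30.1 kcal/mol above the separated molecules, in electronic energy. The barrier belongs to one starting conformer.

Now for the kind of energy. The treatment of low modes after Grimme places each vibration's entropy between that of a harmonic oscillator and that of a free rotor, the softer vibrations nearer the rotor, while zero-point energy and enthalpy stay harmonic. With that treatment, the step shows a barrier of 44.8 kcal/mol above the separate molecules, in free energy (low modes after Grimme, 1 atm and 298 K). The barrier measured from the separated molecules grows by 14.7 kcal/mol when free energy replaces electronic energy.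

What about the zero? So far the count has begun with the two molecules apart, but it can also begin with the two partners held together. From there, the step shows a barrier of 39.5 kcal/mol above the complex of the two partners, in electronic energy. The electronic barrier is 9.4 kcal/mol higher from the two partners' complex than from the separate molecules. Beside it stands a barrier of 39.8 kcal/mol above the complex of both partners, in free energy.

Finally, where does the step lead? This step has a 3.6 kcal/mol reaction energy from start to end of the path, the products staying together as an ion pair (from the complex, not from the separated molecules), in electronic energy. The potential was trained to match ωB97M-V/def2-TZVPD. The energy of the saddle point was lowered by three tenths of a kcal/mol, a shift fitted to DFT on like steps. A hydrogen bond that is not drawn joins a hydrogen on nitrogen of the pyrrolidine to a sulfonyl oxygen of the substrate at the transition state.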